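Study note, forecast before calculation. The forecaster had the two structures, the bonds that change, the level and the medium, and it had no number from the calculation. As drawn, from left to right, this step is a [2+2] cycloaddition of two ketenes to a 4-alkylidene beta-lactone (the diketene type). Partner A is `C=[C:5]=[O:9]`, which bears C5 and O9, and partner B is `O=[C:3]=[CH:1]Br`, which bears C1 and C3.

First, what the drawing gives. C5 is the central carbon of partner A and O9 is its terminal atom. C1 carries the bromine in partner B, and C3 is the central carbon next to it. C1-C5 and C3-O9 are the two bonds that form. The ring of the product has four atoms: C1, C5, O9 and C3. A methylene end stays on C5.

Now the forecaster's line of thought. The forecaster reasoned that C1 should be the nucleophilic end of its cumulene and that C5 should be the strongly electrophilic centre. It expected C1-C5 to form first. The forecaster thought that C3-O9 would close later, with the oxygen lone pair swinging onto C3. The bromine on C1 would pull electron density from the attacking carbon and should raise the barrier somewhat. Two stable cumulenes would have to be bent and a four-membered ring built, and the forecaster reasoned from that to a figure for the barrier. It expected C1-C5 to be the shorter of the two forming bonds at the transition state, with C3-O9 still long, and it guessed a distance for each. With one bond largely formed and the other barely begun, the forecaster concluded that the transition state should be central.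

On to the calculation, which locates a saddle point with a single imaginary frequency of 450i cm-1. Take the carbon-carbon bond: the optimised structure has C1-C5 measuring 1.81 Å at the transition state. The forecast of 2.00 Å for C1-C5 came out 0.19 Å too long. Moving to the oxygen end, the same structure has C3-O9 measuring 2.40 Å. The forecast of 2.45 Å for C3-O9 came out 0.05 Å too long, which counts as a hit. The path ends with C1-C5 measuring 1.51 Å at the product end of the path and C3-O9 measuring 1.39 Å.

Next, how far the bonds have come, where charges are IAO charges and bond orders are Wiberg bond orders in the IAO basis, at B3LYP-D3(BJ)/def2-SVP. The two new bonds show C1-C5 with a bond order of 0.53 at the transition state and C3-O9 with a bond order of 0.12. Inside the partners stand C1-C3 with a bond order of 1.29 and C5-O9 with a bond order of 1.54. C1-C5 stands at 53% of its change in bond order, and C3-O9 stands at 12% of its change in bond order. On average the two forming bonds stand at 33% of their change in bond order. The blind forecast that the transition state would be central does not hold: the transition state is early.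

Two more things to keep from the saddle point. In the motion itself, C1-C5 makes up 74% of the stretching of the two forming bonds in the imaginary mode. As for electrons, partner B has given up 0.34 e of charge at the transition state, and partner A has taken up 0.34 e of charge at the transition state.

Now the energies, where energies are given in electronic energy at ωB97M-V/def2-TZVP//B3LYP-D3(BJ)/def2-SVP in the gas phase, unless something else is named, and a barrier is counted from the separated molecules. The step as a whole carries a reaction energy in electronic energy between the separate, relaxed molecules of the two sides at ωB97M-V/def2-TZVP//B3LYP-D3(BJ)/def2-SVP in the gas phase that comes to -29.5 kcal/mol. Split by partner, the 19.5 kcal/mol of electronic energy to distort partner A, the 9.5 kcal/mol of electronic energy to distort partner B and the electronic interaction energy of -10.9 kcal/mol between them add up to the barrier of 18.1 kcal/mol in electronic energy above the separated molecules at B3LYP-D3(BJ)/def2-SVP in the gas phase. For the step itself, the calculation settles on a barrier of 20.0 kcal/mol in electronic energy above the separated molecules at ωB97M-V/def2-TZVP//B3LYP-D3(BJ)/def2-SVP in the gas phase. The blind forecast of 28.0 kcal/mol for the barrier in electronic energy above the separated molecules at ωB97M-V/def2-TZVP//B3LYP-D3(BJ)/def2-SVP in the gas phase came out 8.0 kcal/mol too high.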